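I start with what is drawn: `CC(=O)[C@H:9]([CH:1]=[CH2:7])[O:2][C:5](N(C)C)=[CH2:8]`. C9 carries an acetyl group, a vinyl group and O2. The vinyl group is C1 and C7. O2 leads on to C5. C5 bears a dimethylamino group and a terminal methylene, C8. I commit to the chain C8, C5, O2, C9, C1, C7.

Now the product: `CC(=O)/[CH:9]=[CH:1]/[CH2:7][CH2:8][C:5](N(C)C)=[O:2]`. C8-C7 forms. O2-C9 breaks. C5-O2 rises to a double bond and C9-C1 rises to a double bond. C8-C5 drops to a single bond, and C1-C7 drops to a single bond. The reacting atoms form a ring of six atoms at the transition state, a chair, with the acetyl carbonyl s-trans to the forming C9-C1 double bond.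

How high is the climb? The forecaster reasoned that the dimethylamino group on C5 would let O2-C9 stretch with ease. It reasoned that conjugation of the new C9-C1 double bond with the ketone would help at the saddle point too. It expected a comfortable chair path.

And the energy of the whole step? The forecaster argued that making an amide carbonyl would pay well, and that the conjugated enone would add to this. It expected heat to be released.

Now I need numbers, and a convention comes with them: energies are given in electronic energy at ωB97M-V/def2-TZVP//B3LYP-D3(BJ)/def2-SVP in the gas phase, unless something else is named, and a barrier is counted from the reactant at its lowest located minimum. For this saddle point the calculation finds a barrier in electronic energy above the reactant at its lowest located minimum at ωB97M-V/def2-TZVP//B3LYP-D3(BJ)/def2-SVP in the gas phase that comes to 24.4 kcal/mol. On the climb: the blind forecast of 24.0 kcal/mol for the barrier in electronic energy above the reactant at its lowest located minimum at ωB97M-V/def2-TZVP//B3LYP-D3(BJ)/def2-SVP in the gas phase lies 0.4 kcal/mol under the calculated value and counts as a hit. Across the step I get a -35.6 kcal/mol reaction energy in electronic energy between the separate, relaxed molecules of the two sides at ωB97M-V/def2-TZVP//B3LYP-D3(BJ)/def2-SVP in the gas phase. The blind forecast of -24.0 kcal/mol for the reaction energy in electronic energy between the separate, relaxed molecules of the two sides at ωB97M-V/def2-TZVP//B3LYP-D3(BJ)/def2-SVP in the gas phase lies 11.6 kcal/mol over the calculated value.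

One saddle point, several numbers. I keep the geometries and change the level: with the saddle point and the minima on both sides kept as optimised at B3LYP-D3(BJ)/def2-SVP, the barrier in electronic energy above the reactant at its lowest located minimum in the gas phase comes to 18.2 kcal/mol at B3LYP-D3(BJ)/def2-SVP, 24.3 kcal/mol at M06-2X/6-311+G(d,p), 25.2 kcal/mol at M06-2X/def2-TZVP, 23.1 kcal/mol at ωB97X-D/6-311+G(d,p) and 24.4 kcal/mol at ωB97M-V/def2-TZVP. I take the shifts one at a time. Set against B3LYP-D3(BJ)/def2-SVP, ωB97X-D/6-311+G(d,p)//B3LYP-D3(BJ)/def2-SVP raises the barrier, counted from the reactant at its lowest located minimum, by 4.9 kcal/mol, both in electronic energy in the gas phase. Set against B3LYP-D3(BJ)/def2-SVP, M06-2X/6-311+G(d,p)//B3LYP-D3(BJ)/def2-SVP raises the barrier, counted from the reactant at its lowest located minimum, by 6.1 kcal/mol, both in electronic energy in the gas phase. Set against B3LYP-D3(BJ)/def2-SVP, M06-2X/def2-TZVP//B3LYP-D3(BJ)/def2-SVP raises the barrier, counted from the reactant at its lowest located minimum, by 7.0 kcal/mol, both in electronic energy in the gas phase.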